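The forecaster could see the structures and the bonds that change, but it could see no number of the calculation. The reaction as drawn is `C[CH:7]=[C:9](O)O.C/[CH:5]=[N:8]/N>>C[CH:7]1[C:9](O)(O)[N:8](N)[CH:5]1C`. Partner A is `C[CH:7]=[C:9](O)O`, which bears C7 and C9, and partner B is `C/[CH:5]=[N:8]/N`, which bears C5 and N8.

What do the drawings alone settle? C7 bears a methyl group and is double-bonded to C9, which carries two hydroxyl groups. C5 bears a methyl group and is double-bonded to N8, which carries an amino group. C5-C7 forms, N8-C9 forms, C9-C7 drops to a single bond, and C5-N8 drops to a single bond. The product is a four-membered ring.

What might be expected of the two forming bonds? The forecaster reasoned that a synchronous four-center closure of two pi bonds would be disfavored by orbital symmetry. It reasoned that C7 would be strongly nucleophilic and that C5 would be the electrophilic end of the carbon-nitrogen double bond. The forecaster thought that C9 could park positive charge between its two oxygen atoms. The forecaster pictured N8 as a good nucleophile once its pi bond was disrupted. C7 should attack C5, and N8-C9 should close in the wake of that attack. At the transition state C5-C7 should be short for a forming bond, and N8-C9 should still be long.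

Where on the path should the saddle point lie? The forecaster reasoned that closing the ring would be close to thermoneutral. The transition state should then sit centrally on the path.

What should the climb cost? The forecaster reasoned that the barrier would have to pay for two lost pi bonds, for a new four-membered ring and for charge separation. It thought that the push-pull pairing of the partners would lower that cost somewhat.

Now the calculation, and first the kind of path. The path runs in one stage, and the saddle point has a single imaginary frequency of 1194i cm-1.

How long are the new bonds there? The optimised structure has a C5-C7 distance of 1.96 Å at the transition state. The forecast of 2.05 Å for C5-C7 is 0.09 Å longer than the calculated value and counts as a hit. The other new bond has an N8-C9 distance of 2.29 Å. The forecast of 2.45 Å for N8-C9 is 0.16 Å longer than the calculated value. For scale, the path ends with a C5-C7 distance of 1.56 Å at the product end of the path and an N8-C9 distance of 1.47 Å.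

By bond order is meant the Wiberg bond order in the IAO basis, by charge the IAO charge. How far have the bonds come at the saddle point? The forming pair shows C5-C7 with a bond order of 0.49 at the transition state and N8-C9 with a bond order of 0.17. The other two changing bonds show C9-C7 with a bond order of 1.11 and C5-N8 with a bond order of 1.29. C5-C7 stands at 51% of its change in bond order, and N8-C9 stands at 18% of its change in bond order. The two forming bonds have made 34% of their change in bond order on average. The blind forecast that the transition state would be central does not hold: the saddle point is early.

How much charge has moved between the partners? Partner A has given up 0.33 e of charge at the transition state, and partner B has taken up 0.33 e of charge at the transition state. Atom by atom, the calculation has N8 with a charge of -0.13 e at the reactant end of the path and N8 with a charge of -0.50 e at the transition state. Beside that atom stand C9 with a charge of 0.40 e at the reactant end of the path and C9 with a charge of 0.56 e at the transition state.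

Energies come next. Unless something else is named, an energy here is an electronic energy at B3LYP-D3(BJ)/def2-SVP in the gas phase, and a barrier is counted from the separated molecules. What do the frontier orbitals of the two partners look like? Partner A has the HOMO of partner A at -5.5 eV and the LUMO of partner A at 0.9 eV. Partner B has the HOMO of partner B at -6.0 eV and the LUMO of partner B at 0.4 eV. The gap from the HOMO of partner B to the LUMO of partner A, 6.9 eV, is larger than the gap from the HOMO of partner A to the LUMO of partner B, 5.9 eV.

How high is the climb? For this step the calculation arrives at a barrier in electronic energy above the separated molecules at B3LYP-D3(BJ)/def2-SVP in the gas phase that comes to 51.6 kcal/mol. The blind forecast of 31.0 kcal/mol for the barrier in electronic energy above the separated molecules at B3LYP-D3(BJ)/def2-SVP in the gas phase lies 20.6 kcal/mol under the calculated value.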